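Here is my reaction, `C=CC[N:8]=[N+:2]=[N-:4].C[C:3]#[C:7]c1ccco1>>C=CC[n:8]1[n:2][n:4][c:7](-c2ccco2)[c:3]1C`: how high is the barrier, and what does the saddle point look like?

Seeing only the structures, the forecaster thought that both ends of the azide would close onto the triple bond at once. As drawn, from left to right, this step is a 1,3-dipolar cycloaddition of an azide to an alkyne. Partner A is `C=CC[N:8]=[N+:2]=[N-:4]`, which bears N2, N4 and N8, and partner B is `C[C:3]#[C:7]c1ccco1`, which bears C3 and C7. Read the drawing slowly, atom by atom. N8 carries the allyl group, N2 stands in the middle of the azide and N4 is its free end. C3 carries the methyl group and C7 carries the furan ring, with the triple bond C3-C7 between these two groups. N8-C3 and N4-C7 are the two bonds that form, so the product holds a new ring of five atoms.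

What could one say from that alone? The forecaster reasoned that substituent effects should be modest here. It reasoned that neither partner would be strongly polarized. The forecaster argued that an internal alkyne should react less readily than a terminal one, because both C3 and C7 would have to bend away from a straight line against their substituents. The contact between the methyl and the allyl group was thought to add a little more to the barrier.

The lengths came next. The forecaster mistook N4 for the more nucleophilic end of the azide, which is in fact the substituted nitrogen, N8. It reasoned that N4-C7 should be the shorter and more developed of the two bonds, since C7 would be the conjugated carbon. N8-C3 was thought to lag slightly. The forecaster judged the transition state to be central, because the azide should already have bent and both new bonds should be partly formed.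

Now let us go through the calculation one item at a time: energy, then lengths, then the place of the saddle point on the path. Throughout, energies are given in enthalpy at ωB97M-V/def2-TZVP//B3LYP-D3(BJ)/def2-SVP in the gas phase and a barrier is counted from the separated molecules, unless something else is named. The two ends of the path are separated by a reaction energy of -72.6 kcal/mol in enthalpy between the separate, relaxed molecules of the two sides at ωB97M-V/def2-TZVP//B3LYP-D3(BJ)/def2-SVP in the gas phase. Between them stands the saddle point. The method used for the geometries, taken in electronic energy, has a barrier that comes to 12.9 kcal/mol in electronic energy above the separated molecules at B3LYP-D3(BJ)/def2-SVP in the gas phase. For the climb in enthalpy, on the geometries optimised at B3LYP-D3(BJ)/def2-SVP, the saddle point's and those of the minima on both sides, the barrier in enthalpy above the separated molecules in the gas phase comes to 13.3 kcal/mol at B3LYP-D3(BJ)/def2-SVP, 20.8 kcal/mol at B3LYP/6-31G(d), 17.2 kcal/mol at PBE0-D3(BJ)/def2-TZVP, 19.2 kcal/mol at ωB97X-D/6-311+G(d,p) and 19.1 kcal/mol at ωB97M-V/def2-TZVP. The blind forecast of 26.5 kcal/mol for the barrier in enthalpy above the separated molecules at ωB97M-V/def2-TZVP//B3LYP-D3(BJ)/def2-SVP in the gas phase turned out 7.4 kcal/mol too high.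

What does each partner pay for its new shape? The electronic distortion energy of partner A at B3LYP-D3(BJ)/def2-SVP in the gas phase, 17.4 kcal/mol, is larger than that of partner B, 10.4 kcal/mol. Against that cost stands an electronic interaction energy of -14.8 kcal/mol between the two distorted partners at the transition state at B3LYP-D3(BJ)/def2-SVP in the gas phase.

Now the geometry of the saddle point itself. At the allyl-bearing nitrogen the optimised structure has N8-C3 measuring 2.20 Å at the transition state. The forecast of 2.28 Å for N8-C3 turned out 0.08 Å too long, which counts as a hit. At the free end of the azide the structure has N4-C7 measuring 2.23 Å. The forecast of 2.18 Å for N4-C7 turned out 0.05 Å too short, which counts as a hit. For scale, the same two bonds close the path with N8-C3 measuring 1.37 Å at the product end of the path and N4-C7 measuring 1.37 Å.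

One convention for what comes now: by bond order is meant the Wiberg bond order in the IAO basis, by charge the IAO charge, at B3LYP-D3(BJ)/def2-SVP. The saddle point shows a bond order of 0.26 for N8-C3 at the transition state and a bond order of 0.27 for N4-C7. The bonds of the azide and the alkyne stand at a bond order of 1.46 for N8-N2, a bond order of 2.14 for N2-N4 and a bond order of 2.38 for C3-C7. The path runs in one stage, and along the path N4-C7 and N8-C3 change together. N4-C7 and N8-C3 are about equally far along at the transition state, and the two forming bonds have made 21% of their change in bond order on average at the transition state. Where on the path does the saddle point lie? The blind forecast that the transition state would be central does not hold: the saddle point is early.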